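The question: how high is the barrier of the step below at each level of theory applied to it, and by how much does each level shift that barrier from the level at which the geometry was found?

In `CC/[C:8](C)=[S+:2]/[O-:1].COC(=O)[CH:7]=[CH2:6]>>CC[C@@:8]1(C)[S:2][O:1][C@H:7](C(=O)OC)[CH2:6]1`, C8 carries a methyl group and an ethyl group and is double-bonded to S2, which bears the formal positive charge, while O1 on S2 bears the formal negative charge. In the other molecule, C7 carries the ester group and C6 is the methylene end of the double bond. On the right of the arrow, C8-C6 and O1-C7 are new bonds, C8-S2 drops to a single bond, and C6-C7 drops to a single bond. The drawn product holds a ring of five atoms: C8, S2, O1, C7 and C6.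

The step drawn here, read from left to right, is a 1,3-dipolar cycloaddition of a sulfine (a thiocarbonyl oxide) to an alkene.

At the saddle point the reacting atoms form a ring of five atoms, and the calculation has this saddle point as exo, with the ester carbonyl group s-cis to the reacting C6-C7 double bond. The saddle point and the minima on both sides were optimised at B3LYP-D3(BJ)/def2-SVP, and each further level below is a single point on those geometries. How high is the barrier, and what reaction energy belongs to the step? What becomes of both numbers when the functional changes, and what when the basis set changes?

Barriers are counted from the separated molecules; unless something else is named they are given in electronic energy, in the gas phase, at B3LYP-D3(BJ)/def2-SVP. The geometry's own level is the place to start, and the calculation gives a barrier in electronic energy above the separated molecules at B3LYP-D3(BJ)/def2-SVP in the gas phase that comes to 9.7 kcal/mol. The step as a whole has a reaction energy of -34.6 kcal/mol in electronic energy between the separate, relaxed molecules of the two sides at B3LYP-D3(BJ)/def2-SVP in the gas phase.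

The first single point keeps the basis set of the geometry and changes the functional. For this step it yields a barrier in electronic energy above the separated molecules at PBE0-D3(BJ)/def2-SVP//B3LYP-D3(BJ)/def2-SVP in the gas phase that comes to 9.3 kcal/mol. The two sides of the step then stand at a reaction energy of -41.6 kcal/mol in electronic energy between the separate, relaxed molecules of the two sides at PBE0-D3(BJ)/def2-SVP//B3LYP-D3(BJ)/def2-SVP in the gas phase. How large is the shift? In electronic energy in the gas phase, the change from B3LYP-D3(BJ)/def2-SVP to PBE0-D3(BJ)/def2-SVP//B3LYP-D3(BJ)/def2-SVP moves the barrier, counted from the separated molecules, by 0.3 kcal/mol, which counts as about the same.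

The second single point keeps that functional and changes the basis set. Here the step has a barrier in electronic energy above the separated molecules at PBE0-D3(BJ)/def2-TZVP//B3LYP-D3(BJ)/def2-SVP in the gas phase that comes to 17.6 kcal/mol. With it goes a reaction energy of -26.1 kcal/mol in electronic energy between the separate, relaxed molecules of the two sides at PBE0-D3(BJ)/def2-TZVP//B3LYP-D3(BJ)/def2-SVP in the gas phase. Set against the geometry's own level, the result is this: in electronic energy in the gas phase, the change from B3LYP-D3(BJ)/def2-SVP to PBE0-D3(BJ)/def2-TZVP//B3LYP-D3(BJ)/def2-SVP raises the barrier, counted from the separated molecules, by 8.0 kcal/mol.

The third single point returns to the basis set of the geometry and brings in another functional. The step now has a barrier in electronic energy above the separated molecules at ωB97X-D/def2-SVP//B3LYP-D3(BJ)/def2-SVP in the gas phase that comes to 15.0 kcal/mol. Beside it stands a reaction energy of -40.4 kcal/mol in electronic energy between the separate, relaxed molecules of the two sides at ωB97X-D/def2-SVP//B3LYP-D3(BJ)/def2-SVP in the gas phase. What is the shift here? In electronic energy in the gas phase, the change from B3LYP-D3(BJ)/def2-SVP to ωB97X-D/def2-SVP//B3LYP-D3(BJ)/def2-SVP raises the barrier, counted from the separated molecules, by 5.3 kcal/mol.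

The fourth single point keeps this last functional and takes the basis set of the second. The calculation arrives at a barrier in electronic energy above the separated molecules at ωB97X-D/def2-TZVP//B3LYP-D3(BJ)/def2-SVP in the gas phase that comes to 24.0 kcal/mol. For the two sides of the step it has a reaction energy of -23.7 kcal/mol in electronic energy between the separate, relaxed molecules of the two sides at ωB97X-D/def2-TZVP//B3LYP-D3(BJ)/def2-SVP in the gas phase. The remaining shift completes the answer: in electronic energy in the gas phase, the change from B3LYP-D3(BJ)/def2-SVP to ωB97X-D/def2-TZVP//B3LYP-D3(BJ)/def2-SVP raises the barrier, counted from the separated molecules, by 14.3 kcal/mol.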